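How high is the barrier for this step, and what does its transition state look like?

Let us start with what the forecaster could see and what it could not. It saw the structures, the bonds that change, the level and the medium; it saw no number of the calculation. The reaction as drawn is `[H]/N=[CH:6]/[NH:3]C.CO[C:7](C)=[CH2:2]>>[H]/N=[CH:6]/[CH2:2][C:7](C)(OC)[NH:3]C`. Partner A is `[H]/N=[CH:6]/[NH:3]C`, which bears N3 and C6, and partner B is `[CH2:2]=[C:7](C)OC`, which bears C2 and C7.

Read the structures before anything else. In partner A, C6 carries the imine nitrogen and N3, and N3 carries a methyl group. In partner B, C7 carries a methoxy group and a methyl group and is double-bonded to the terminal C2. Two bonds form and one breaks: C2-C6 and C7-N3 are new bonds, and N3-C6 is lost. C7-C2 drops to a single bond. The reacting atoms C2, C6, N3 and C7 form a ring of four atoms at the transition state.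

The forecaster reasoned that such a four-center exchange would have no good concerted route and would need considerable charge separation. It thought that the methoxy oxygen would push density to C2 and that C6 would be electrophilic between its two nitrogens. That polarity should keep the barrier below what a plain alkene and a plain amine would need. The forecaster guessed a barrier from these two opposing points. C2-C6 should form first and most. The forecaster expected N3-C6 to stretch as C6 moved from trigonal toward tetrahedral. It expected C7-N3 to stay long because nitrogen transfer would trail carbon-carbon bonding. The forecaster concluded that one bond mostly made, one partly broken and one barely started would put the transition state midway, so it judged the transition state central.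

Now to the calculation. The saddle point shows a single imaginary frequency of 451i cm-1. Take the new bond to nitrogen. The optimised structures have a C7-N3 distance of 1.46 Å at the product end of the path and a C7-N3 distance of 2.01 Å at the transition state. The forecast of 2.10 Å for C7-N3 is 0.09 Å longer than the calculated value and counts as a hit. For the bond that breaks, the path gives an N3-C6 distance of 1.36 Å at the reactant end of the path and an N3-C6 distance of 1.53 Å at the transition state. On this length, the forecast of 1.85 Å for N3-C6 is 0.32 Å longer than the calculated value. The new carbon-carbon bond comes with a C2-C6 distance of 1.50 Å at the product end of the path and a C2-C6 distance of 1.77 Å at the transition state.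

How far has each bond come at the saddle point? By bond order is meant the Wiberg bond order in the IAO basis, by charge the IAO charge, at B3LYP-D3(BJ)/def2-SVP. The calculation has C2-C6 with a bond order of 0.67 at the transition state, C7-N3 with a bond order of 0.39 and N3-C6 with a bond order of 0.87. Put as progress, C2-C6 stands at 66% of its change in bond order, while C7-N3 stands at 40% of its change in bond order. N3-C6 stands at 28% of its change in bond order. The forecaster's guess that C7-N3 would be less far along than N3-C6 does not hold. On average the three forming and breaking bonds stand at 45% of their change in bond order. The blind forecast that the transition state would be central holds: this is a central transition state. Along the path C2-C6 changes before N3-C6, and along the path C7-N3 changes before N3-C6.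

Now the energies. Barriers are counted from the complex of the two partners; unless something else is named they are given in electronic energy, in the gas phase, at ωB97M-V/def2-TZVP//B3LYP-D3(BJ)/def2-SVP. What does it cost to bring each partner into the shape it has at the saddle point? The electronic distortion energy of partner B at B3LYP-D3(BJ)/def2-SVP in the gas phase, 26.1 kcal/mol, is smaller than that of partner A, 34.3 kcal/mol. With the partners in that shape, the calculation has an electronic interaction energy of -5.2 kcal/mol between the two distorted partners at the transition state at B3LYP-D3(BJ)/def2-SVP in the gas phase. As for the frontier orbitals, the gap from the HOMO of partner A to the LUMO of partner B at B3LYP-D3(BJ)/def2-SVP, 7.1 eV, and the gap from the HOMO of partner B to the LUMO of partner A at B3LYP-D3(BJ)/def2-SVP, 7.3 eV, are about the same. The balance of the whole step comes out as a reaction energy of -2.5 kcal/mol in electronic energy between the minima at the two ends of the path at ωB97M-V/def2-TZVP//B3LYP-D3(BJ)/def2-SVP in the gas phase.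

That leaves your first question: how high is the saddle point? The barrier in electronic energy above the complex of the two partners in the gas phase, always with the saddle point and the minima on both sides as optimised at B3LYP-D3(BJ)/def2-SVP, comes to 62.1 kcal/mol at B3LYP-D3(BJ)/def2-SVP, 64.9 kcal/mol at M06-2X/def2-TZVP and 63.7 kcal/mol at ωB97M-V/def2-TZVP. The blind forecast of 31.0 kcal/mol for the barrier in electronic energy above the complex of the two partners at ωB97M-V/def2-TZVP//B3LYP-D3(BJ)/def2-SVP in the gas phase lies 32.7 kcal/mol under the calculated value.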